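`CC(=O)/[CH:9]=[N+:2](/C)[O-:8].c1cncc(C[C:3]#[CH:1])c1`

Five atoms form the ring in which the bonds change: C9, N2 and O8 of `CC(=O)/[CH:9]=[N+:2](/C)[O-:8]`, and the two carbons C3 and C1 of the triple bond in `c1cncc(C[C:3]#[CH:1])c1`. C9 carries the acetyl group and a hydrogen. N2 carries a methyl group and the formal positive charge, and O8 bears the formal negative charge. C3 carries the methylene group that leads to the pyridine ring, and C1 carries a hydrogen.

The triple bond has two different ends, and the ring can close in two ways. On the path called substituted carbon at carbon, `CC(=O)/[CH:9]=[N+:2](/C)[O-:8].c1cncc(C[C:3]#[CH:1])c1>>CC(=O)[C@@H:9]1[N:2](C)[O:8][CH:1]=[C:3]1Cc1cccnc1`, C9-C3 and O8-C1 form, and C3, the substituted carbon, ends up bonded to C9. On the path called substituted carbon at oxygen, `CC(=O)/[CH:9]=[N+:2](/C)[O-:8].c1cncc(C[C:3]#[CH:1])c1>>CC(=O)[C@H:9]1[N:2](C)[O:8][C:3](Cc2cccnc2)=[CH:1]1`, C9-C1 and O8-C3 form, and C3 ends up bonded to O8. In either product C9-N2 drops to a single bond, and the triple bond between C3 and C1 is drawn as a double bond.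

Three things stay open. How far have the new bonds come at each transition state? How high is each barrier? And what sets the two transition states apart?

Take the new bonds of the substituted carbon at carbon path. By bond order is meant the Wiberg bond order in the IAO basis, by charge the IAO charge, at B3LYP-D3(BJ)/def2-SVP. The transition state on each path is s-trans: the oxygen of the carbonyl group on C9 stands on the side of its bond to C9 away from the double bond C9-N2. For the pair of bonds closing the ring here, C9-C3 has made 32% of its change in bond order at the transition state of the substituted carbon at carbon path, and O8-C1 has made 35% of its change in bond order. Do these two bonds stand apart? O8-C1 and C9-C3 are about equally far along at the transition state of the substituted carbon at carbon path.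

The rival pair comes next. On the substituted carbon at oxygen path, C9-C1 has made 35% of its change in bond order at the transition state of the substituted carbon at oxygen path, and O8-C3 has made 28% of its change in bond order. Where do the two saddle points stand between the starting molecules and the products? The transition state is early in both paths.

How high are the barriers, then? Both paths start from the same two molecules. Unless something else is named, barriers are counted from the separated molecules and given in electronic energy, in the gas phase, at ωB97M-V/def2-TZVP//B3LYP-D3(BJ)/def2-SVP. Set side by side, the barrier in electronic energy above the separated molecules at ωB97M-V/def2-TZVP//B3LYP-D3(BJ)/def2-SVP in the gas phase on the substituted carbon at carbon path, 9.5 kcal/mol, and that on the substituted carbon at oxygen path, 9.1 kcal/mol, are about the same. As a single gap, the barrier in electronic energy above the separated molecules at ωB97M-V/def2-TZVP//B3LYP-D3(BJ)/def2-SVP in the gas phase of the substituted carbon at oxygen path and that of the substituted carbon at carbon path lie 0.4 kcal/mol apart, which counts as about the same. Does the calculation name one path? The substituted carbon at oxygen path and the substituted carbon at carbon path lie too close to name a winner.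

What sets the two transition states apart? Charge is one place to look, atom by atom around the ring. The charge on C9 at the transition state of the substituted carbon at carbon path, -0.09 e, and that at the transition state of the substituted carbon at oxygen path, -0.08 e, are about the same, and the charge on O8 at the transition state of the substituted carbon at oxygen path, -0.44 e, is more negative than that at the transition state of the substituted carbon at carbon path, -0.39 e. The two carbons of the triple bond carry a charge of -0.07 e on C3 at the transition state of the substituted carbon at carbon path and a charge of -0.15 e on C1. On the other path the same two carbons carry a charge of -0.26 e on C1 at the transition state of the substituted carbon at oxygen path and a charge of 0.03 e on C3.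

What of the two products, each with its new ring? The reaction energy in electronic energy between the separate, relaxed molecules of the two sides at ωB97M-V/def2-TZVP//B3LYP-D3(BJ)/def2-SVP in the gas phase on the substituted carbon at carbon path, -52.3 kcal/mol, and that on the substituted carbon at oxygen path, -53.2 kcal/mol, are about the same.

One question remains: how do the two barriers stand at the level of the geometries? The barrier in electronic energy above the separated molecules at B3LYP-D3(BJ)/def2-SVP in the gas phase on the substituted carbon at carbon path, 4.4 kcal/mol, and that on the substituted carbon at oxygen path, 4.9 kcal/mol, are about the same.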